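`CC[N@@H+:2]([O-:4])[C:5](N)=O`

Look at the ring in which the bonds change: at the saddle point the reacting atoms N2, O4 and C5 form a ring of three atoms. Now read the starting structure, `CC[N@@H+:2]([O-:4])[C:5](N)=O`. N2 carries a positive formal charge and holds four partners: the ethyl group, a hydrogen, O4 and C5. O4 carries the negative formal charge and is bonded to N2 alone. C5 is a carbonyl carbon that also bears an amino group.

What has to happen to reach `CC[NH:2][O:4][C:5](N)=O`? The carbonyl carbon moves from nitrogen to the neighbouring oxygen. The bond C5-O4 forms. The bond N2-C5 breaks. The link between N2 and O4 is drawn single on both sides and stays in place, so the migrating carbon bridges two atoms that are already joined, and that closes the small ring at the saddle point. In the product the formal charges are gone: N2 is a neutral amine nitrogen with its ethyl group and its hydrogen, and O4 sits between N2 and C5.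

That is the step as anyone can draw it. How high is the barrier for sliding C5 across? And how much does that number move when you keep the structures and change the level? Before any energy, fix the convention: what follows is electronic energy at B3LYP-D3(BJ)/def2-SVP in the gas phase wherever nothing else is named, with each barrier counted from the minimum at the reactant end of the path.

Take the level of the geometries to begin with. For the climb the calculation gives a barrier of 20.5 kcal/mol in electronic energy above the minimum at the reactant end of the path at B3LYP-D3(BJ)/def2-SVP in the gas phase. For the balance of the whole step it gives a reaction energy in electronic energy between the minima at the two ends of the path at B3LYP-D3(BJ)/def2-SVP in the gas phase that comes to -21.9 kcal/mol.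

What happens when you switch off the dispersion correction and leave everything else alone? The calculation then gives a barrier of 19.5 kcal/mol in electronic energy above the minimum at the reactant end of the path at B3LYP/def2-SVP//B3LYP-D3(BJ)/def2-SVP in the gas phase. You can state the difference directly: at B3LYP-D3(BJ)/def2-SVP, in electronic energy, the D3(BJ) dispersion term moves the barrier, counted from the minimum at the reactant end of the path, by 1.0 kcal/mol, which counts as about the same. Beside it stands a reaction energy in electronic energy between the minima at the two ends of the path at B3LYP/def2-SVP//B3LYP-D3(BJ)/def2-SVP in the gas phase that comes to -23.7 kcal/mol.

Now go to the next level by name, again as a single point on each of the same optimised structures. Here the calculation gives a barrier of 19.0 kcal/mol in electronic energy above the minimum at the reactant end of the path at M06-2X/def2-TZVP//B3LYP-D3(BJ)/def2-SVP in the gas phase. Which way is that against our starting value? Set against B3LYP-D3(BJ)/def2-SVP, M06-2X/def2-TZVP//B3LYP-D3(BJ)/def2-SVP lowers the barrier, counted from the minimum at the reactant end of the path, by 1.4 kcal/mol, both in electronic energy in the gas phase. For the two ends of the path the calculation gives a reaction energy in electronic energy between the minima at the two ends of the path at M06-2X/def2-TZVP//B3LYP-D3(BJ)/def2-SVP in the gas phase that comes to -22.2 kcal/mol.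

One level remains, so ask the same two questions of it. For the two ends of the path the calculation gives a reaction energy in electronic energy between the minima at the two ends of the path at ωB97M-V/def2-TZVP//B3LYP-D3(BJ)/def2-SVP in the gas phase that comes to -22.2 kcal/mol. For the climb it gives a barrier of 18.8 kcal/mol in electronic energy above the minimum at the reactant end of the path at ωB97M-V/def2-TZVP//B3LYP-D3(BJ)/def2-SVP in the gas phase. And the shift? Set against B3LYP-D3(BJ)/def2-SVP, ωB97M-V/def2-TZVP//B3LYP-D3(BJ)/def2-SVP lowers the barrier, counted from the minimum at the reactant end of the path, by 1.7 kcal/mol, both in electronic energy in the gas phase.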